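Notes to self. What sits on the reacting atoms in `c1cc(c(cc1[C@H]1Oc2c(cc(cc2OC)/[CH:5]=[CH:7]/C(=O)OC(C)C)[C@@H]1C(OC(C)C)=O)OC)O.C1[CH:2]=[CH:8][CH:1]=[CH:4]1>>C1[C@@H:4]2[CH:1]=[CH:8][C@H:2]1[C@@H:5](c1cc(OC)c3O[C@H](c4ccc(c(c4)OC)O)[C@H](c3c1)C(OC(C)C)=O)[C@@H:7]2C(OC(C)C)=O`: C5 carries the aryl ring and one hydrogen, and C7 carries the isopropyl ester group and one hydrogen. In the cyclopentadiene, C2 and C4 are the diene ends, joined through the ring methylene group, and C8 and C1 are the inner carbons. Two bonds have to form, C5-C2 and C7-C4. C5-C7 drops to a single bond, C2-C8 and C1-C4 drop to single bonds, and C8-C1 rises to a double bond. The product is a bicyclic alkene.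

The reaction is a Diels-Alder reaction.

The forecaster was shown the drawings, the bonds that change, the method and what was asked, but no number. The forecaster reasoned that the ester group on C7 should polarize the alkene and make C5 the more electrophilic end. It expected the aryl ring on C5 to donate electron density into the alkene, which should weaken that effect. The forecaster concluded that C5-C2 should be slightly shorter than C7-C4 at the saddle point. The forecaster reasoned that the reactive diene should keep the barrier down, while the disubstituted alkene and the lost conjugation of the aryl ring should push it up.

How high is the step, then?

A neural network potential named OrbMol v2 yielded both energies and geometries. The potential imitates ωB97M-V with def2-TZVPD. A small network taught on related steps at the potential's target DFT level corrected geometries and energies alike.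

Now the transition state. The optimised structure has 2.18 Å for C5-C2 and 2.22 Å for C7-C4 at the saddle point. The forecast of 2.20 Å for C5-C2 turned out 0.02 Å too long. The forecast of 2.29 Å for C7-C4 came out 0.07 Å too long. For scale, the same two bonds show C5-C2 of length 1.57 Å at the path's product end and C7-C4 measuring 1.57 Å at the product end.

How far have the bonds changed in that structure? Wiberg bond orders and charges come from GFN2-xTB. The new bonds show a C5-C2 bond order of 0.33 at the transition state and a C7-C4 bond order of 0.31. The alkene bond of the substrate shows a C5-C7 bond order of 1.42. Inside the diene unit the computation gives a C2-C8 bond order of 1.45, a C8-C1 bond order of 1.41 and a C1-C4 bond order of 1.46.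

Barriers count from the isolated molecules, as gas-phase electronic energy.

The calculation puts this step at a 13.0 kcal/mol barrier. The blind guess of 16.0 kcal/mol for the barrier was 3.0 kcal/mol too high. And where does it come out overall? Computed for the whole step, there is an energy of reaction of -26.7 kcal/mol between the separated, relaxed molecules of both sides. One initial conformer stands behind the barrier. The carbonyl group on the alkene lies away from the diene (exo), and the other approach is not told here.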